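Let us begin with what the forecaster could see: the reaction as drawn, the level, the medium and the list of bonds that change. It could see no energy, no length and no bond order from the calculation. Here is the drawing on our board: `c1c(cc(F)cc1)COc1ccc(cc1)[CH:8]=[O:7].[N:9]1(CCC[C@H]1[C:3](=O)[OH:11])[C:1]1=[CH:6]CCCC1>>[OH:7][C@@H:8](c1ccc(OCc2cc(F)ccc2)cc1)[C@H:6]1CCCC/[C:1]1=[N+:9]1\CCC[C@H]1[C:3](=O)[O-:11]`. The drawing shows an addition of a proline enamine to an aldehyde.

We read the drawing together. The substrate is the molecule on the left, and in it C8 is the aldehyde carbon with O7 on it. The second reactant is the cyclohexanone proline enamine. There N9 carries C1, and C1 is doubly bonded to C6. The same molecule bears an acid group, with C3 as its carbon and H11 on O11. Between the two sides, C8-C6 forms, O7-H11 forms and H11-O11 breaks. C1-C6 becomes a single bond, N9-C1 becomes double, and O7-C8 becomes a single bond. The product carries a positive charge on N9 and a negative charge on O11.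

Now the forecaster's reasoning. The forecaster pictured C6 attacking C8 in one compact cyclic event with H11 moving from O11 to O7. The forecaster reasoned that the para ether oxygen lowers the electrophilicity of the aldehyde, and that this should push the barrier up somewhat. It expected enamine nucleophilicity and acid assistance to offset that. The forecaster expected C8-C6 in the transition state to be clearly longer than a finished single bond. It reasoned that O7 gains basicity as the carbon-carbon bond forms, so the proton should have begun to move. H11-O11 should therefore be stretched past a normal hydroxyl length.

We turn to the calculation. Energies and geometries were taken from a neural network potential named OrbMol v2. Gas-phase electronic energy is meant, measured from the partners' complex.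

How high does this step stand? For this step the calculation returns a barrier of 20.5 kcal/mol. The blind guess of 13.0 kcal/mol for the barrier proved 7.5 kcal/mol too low. Our next number is a 10.0 kcal/mol reaction energy, from start to end of the path. One arrangement and conformer of the partners was followed, and a lower one may exist.

Now we look at the bonds. GFN2-xTB provided the Wiberg bond orders. The enamine part shows a bond order of 1.31 for C1-C6 in the transition state and a bond order of 1.41 for N9-C1, and the aldehyde part gives a bond order of 1.31 for O7-C8. Between the two molecules stands a bond order of 0.42 for C8-C6. For the lengths of this new link we write down C8-C6 at 1.60 Å at the path's end, and beside it C8-C6 at 2.06 Å at the saddle point. The forecast of 1.85 Å for C8-C6 lay 0.21 Å too short.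

That leaves the proton and its two oxygens. Here the board shows a bond order of 0.49 for O7-H11 and a bond order of 0.35 for H11-O11, and the acid group adds a bond order of 1.35 for O11-C3. The hydroxyl group of the acid has H11-O11 measuring 0.98 Å at the reactant end of the path. The new hydroxyl group has O7-H11 measuring 1.00 Å at the end of the path. H11-O11 in the transition state, 1.25 Å, is longer than O7-H11, 1.15 Å. The blind guess of 1.20 Å for H11-O11 at the saddle came out 0.05 Å too short. The potential was built to copy ωB97M-V with def2-TZVPD. The energy of the saddle point was lowered by three tenths of a kcal/mol, a shift fitted to DFT on related steps. Electronic energies contain no zero-point energy, and a hydrogen moves in this step.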